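`C[C:7]1=[CH:5][C@@H:3](F)[O:4]1`

O4-C3 is the one bond that has to break in this ring opening, and three others change their order: O4-C7 rises to a double bond, C5-C3 rises to a double bond, and C7-C5 drops to a single bond. In the fluoro member, `C[C:7]1=[CH:5][C@@H:3](F)[O:4]1` opens to `C[C:7](=[O:4])/[CH:5]=[CH:3]\F`; in the chloro member, `C[C:7]1=[CH:5][C@@H:3](Cl)[O:4]1` opens to `C[C:7](=[O:4])/[CH:5]=[CH:3]\Cl`. Each reactant is a four-membered ring. The methyl group on C7 is the same in both members. The one difference is the halogen on C3, fluorine in one member and chlorine in the other. It sits directly on a reacting atom: C3 loses its bond to O4, and the same atom is one end of C5-C3, the bond that gains double-bond character.

Several questions are open. What does the exchange of halogen do to the barrier? At the saddle point, how far has the breaking of O4-C3 come? What charges sit on the atoms at its two ends? Where along the path does the saddle point stand, and what reaction energy closes each step?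

The barrier comes first. As a convention for the energies, unless something else is named, an energy here is an electronic energy at ωB97M-V/def2-TZVP on geometries from B3LYP-D3(BJ)/def2-SVP in the gas phase, and a barrier is counted from the reactant at its lowest located minimum. With the halogen exchanged on C3, going from the fluoro member to the chloro member raises the barrier in electronic energy above the reactant at its lowest located minimum at ωB97M-V/def2-TZVP//B3LYP-D3(BJ)/def2-SVP in the gas phase by 1.5 kcal/mol, from 34.0 kcal/mol to 35.5 kcal/mol.

The two saddle points come next, and the reader can lay them side by side. By bond order is meant the Wiberg bond order in the IAO basis, by charge the IAO charge, at B3LYP-D3(BJ)/def2-SVP. The bond to ask about is O4-C3, the bond that breaks at the atom carrying the halogen. How much of its change in bond order has it made at the saddle point, and what charge does O4 carry there? In the calculation, the two members are about the same in the share of its change in bond order that O4-C3 has made and the charge on O4, all at the transition state.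

Then C3 itself, the atom that holds the halogen. What charge does it carry in each member? The charge on C3 at the transition state of the chloro member, 0.07 e, is more negative than that at the transition state of the fluoro member, 0.37 e. Where does each saddle point stand between reactant and product? The transition state is central in both members.

Past the saddle point, each ring has opened to a chain with a carbonyl group at C7 and a double bond between C5 and C3 that carries the halogen. How do the two ends of the step compare in energy? The reaction energy in electronic energy between the separate, relaxed molecules of the two sides at ωB97M-V/def2-TZVP//B3LYP-D3(BJ)/def2-SVP in the gas phase for the chloro member, -21.1 kcal/mol, is lower than that for the fluoro member, -19.4 kcal/mol.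

And the barriers at the level of the geometries, how do they stand beside each other? The barrier in electronic energy above the reactant at its lowest located minimum at B3LYP-D3(BJ)/def2-SVP in the gas phase for the fluoro member, 30.7 kcal/mol, and that for the chloro member, 31.3 kcal/mol, are about the same.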